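At the reactant end of the path stand two molecules. One is the six-membered ring `[cH:9]1[cH:6][n:1][n:10][cH:5][n:3]1`, which holds three nitrogen atoms, N1, N10 and N3, and three carbon atoms, C5, C6 and C9, each of these carbons bearing one hydrogen. N1 and N10 are neighbours in the ring; N3 is bonded to C5 and to C9. The other is the alkene `O=C(C(F)(F)F)[CH:7]=[CH2:8]`, in which the methylene end C8 is double-bonded to C7, and C7 carries a carbonyl group that bears a trifluoromethyl group. The step as drawn is `[cH:9]1[cH:6][n:1][n:10][cH:5][n:3]1.O=C(C(F)(F)F)[CH:7]=[CH2:8]>>O=C(C(F)(F)F)[C@@H:7]1[C@H:5]2[N:10]=[N:1][C@H:6]([CH:9]=[N:3]2)[CH2:8]1`.

The step drawn here, read from left to right, is a Diels-Alder reaction of an azine with an alkene.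

Two bonds form, C6-C8 and C5-C7. In the ring, C5 and C6 are linked through N10 and N1 on one side and through N3 and C9 on the other, so the two new bonds reach the ring at carbons opposite each other. The alkene carbons C8 and C7 then make a third link between C5 and C6, and the drawn product is bicyclic, with C5 and C6 as bridgeheads and three bridges of two atoms each. In that product N1-N10 and C9-N3 are double bonds, C6-N1, N10-C5, C9-C6 and C5-N3 are single bonds, and the double bond C8-C7 drops to a single bond. The carbonyl group and the trifluoromethyl group are drawn alike on both sides.

The level is B3LYP-D3(BJ)/def2-SVP in the gas phase and the energies are given in electronic energy, unless something else is named; a barrier is counted from the complex of the two partners. For the bonds, the charges are IAO charges and the bond orders are of Wiberg's kind, in the IAO basis. Along the path the bonds change in one stage.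

The atoms to look at are C6 and C8, and C5 and C7. 4% into the stretch of the path in which the bonds change, the electronic energy at B3LYP-D3(BJ)/def2-SVP in the gas phase stands at 7.6 kcal/mol above the complex of the two partners; C6-C8 is 2.56 Å long (bond order 0.07), C5-C7 is 2.69 Å long (0.05). The optimised transition state has the s-cis shape, with the oxygen of the carbonyl group on C7 on the same side of its bond to C7 as the double bond C8-C7.

Where does the transition state lie? The transition state lies at 52% of the stretch of the path in which the bonds change. C6, C8, C5 and C7 are again the atoms to look at there. 52% into the stretch of the path in which the bonds change, the electronic energy at B3LYP-D3(BJ)/def2-SVP in the gas phase stands at 20.0 kcal/mol above the complex of the two partners; C6-C8 is 2.01 Å long (bond order 0.47), C5-C7 is 2.26 Å long (0.32). The point at 52% of that stretch is not the path's end: its energy stands 27.2 kcal/mol above the minimum at the product end of the path. The step has a -7.2 kcal/mol reaction energy in electronic energy between the minima at the two ends of the path at B3LYP-D3(BJ)/def2-SVP in the gas phase.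

How far have the two forming bonds come at the transition state? The two forming bonds have made 42% of their change in bond order at the transition state, on average: by that measure (under 40% early, over 60% late) it is central; where it lies on the way, in per cent of the stretch, is another measure.

How high is the barrier? In the calculation the climb comes out as a 20.0 kcal/mol barrier in electronic energy above the complex of the two partners at B3LYP-D3(BJ)/def2-SVP in the gas phase, beside a 22.3 kcal/mol barrier in electronic energy above the complex of the two partners at ωB97M-V/def2-TZVP//B3LYP-D3(BJ)/def2-SVP in the gas phase.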